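`N[c:2]1o[cH:3][cH:4][cH:9]1`

An amino group sits on C2 and a hydrogen on C3, and the ring oxygen stands between these two carbons, in the reaction `N[c:2]1o[cH:3][cH:4][cH:9]1>>N[C@@:2]12O[C@@H:3]1[CH:4]=[CH:9]2`. What changes in this step is this: a carbon-carbon bond forms, an aromatic carbon-carbon bond becomes a double bond, two aromatic carbon-carbon bonds become single bonds and two aromatic carbon-oxygen bonds become single bonds; the class of this step holds steps that start from one molecule, taken from a public data set and computed anew, that share one pattern of such changes with it. Of a structure only the changing bonds, and which of them have an atom in common, decide on membership; 10 non-hydrogen atoms is the largest member's size.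

What is the starting molecule? It is an aminofuran: one five-membered ring of four carbons and one oxygen, drawn aromatic, with the amino nitrogen outside the ring. The ring carbons run C2, C9, C4, C3 in sequence, and the oxygen closes the ring between C3 and C2. C4 and C9 each bear one hydrogen.

Which bonds change? C2 and C3, both bonded to the oxygen, become directly joined: C2-C3 forms. C2-C9 drops to a single bond, and C3-C4 drops to a single bond. C9-C4 rises to a double bond.

What is new in the product? The product is bicyclic: a four-membered carbon ring with one double bond shares one bond with a three-membered ring of two carbons and the oxygen. C2 now bears the amino group, the oxygen and two ring carbons; C3 bears a hydrogen, the oxygen and two ring carbons.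

The two barriers told here count from the minimum at the reactant end of the path; in this class one molecule passes through the saddle point; all at B3LYP-D3(BJ)/def2-SVP in the gas phase, the geometries and harmonic frequencies too. At absolute zero the vibrations still hold energy, the zero-point energy; its change up to the saddle point corrects the electronic barrier. With zero-point energy the barrier of this step reads 88.1 kcal/mol, in electronic energy 91.3 kcal/mol: they differ by the correction, -3.2 kcal/mol. The class is counted over 57 steps: their median correction is -2.8 kcal/mol, and four in five of them fall between -3.2 kcal/mol and -2.1 kcal/mol; the step told here lies at the lower end of that range. A margin of 0.7 kcal/mol around the electronic barrier less 2.8 kcal/mol took in at least four in five of these steps: keep it for a further step. For this step the median correction gives 88.5 kcal/mol, the computed barrier 88.1 kcal/mol: a gap of 0.4 kcal/mol, inside the margin.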